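The forecaster had before it only the drawn structures, the list of bonds that change, and the question asked; no energy, no length and no bond order from the calculation was available to it. The reactant is `[H]/N=[C:2](\[C:6](C)=[C:1](/C)N)[CH:9](C)N` and the product is `C[C:6](=[C:2]=N)[C:1](C)(N)[CH:9](C)N`. Read off these drawings, C9 is a saturated carbon bearing a methyl group and an amino group, and in the reactant it is attached to the imine carbon C2. C2 is joined to C6, and C6 is joined to C1, which carries a methyl group and an amino group of its own. In the step, C9-C2 breaks and C9-C1 forms. The migrating carbon thus moves from one neighbour of C6 to the other. C1 ends as a carbon with four single bonds, and C6 and C2 become part of a cumulated unit that ends at nitrogen. The reacting atoms C9, C2, C6 and C1 make up a ring of four atoms at the transition state.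

The forecaster reasoned that a shift of an alkyl group across three atoms has no well-aligned pathway open to it. It pictured a bridged arrangement in which C9 would be partly bonded to both C2 and C1. The forecaster expected charge separation in this arrangement, with positive character on the migrating carbon that its amino group could support, and it expected the imine nitrogen to take up the negative character of the remaining fragment. In the forecaster's view this substitution should bring the barrier below that of an unsubstituted hydrocarbon shift, yet it expected the rearrangement to stay a demanding one. The forecaster thought that the product would lie above the reactant, since the conjugated array of enamine and imine would be given up. From an energetically unfavourable step the forecaster inferred that the transition state should resemble the product and be late. On the same reasoning it expected the forming bond to be the shorter of the two partial bonds and the breaking bond the longer one.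

The geometry of the saddle point comes first. In the optimised structures the bond that is given up starts with C9-C2 at 1.54 Å at the reactant end of the path, and the bond that replaces it ends with C9-C1 at 1.57 Å at the product end of the path. Between these two minima, the saddle point has C9-C1 at 2.41 Å at the transition state. On that distance, the forecast of 2.15 Å for C9-C1 was 0.26 Å too short. The other partial bond is found with C9-C2 at 2.25 Å. The forecast of 2.30 Å for C9-C2 was 0.05 Å too long, which counts as a hit. The guess that the forming bond would be the shorter of the two partial bonds does not hold: it is the longer one.

The height of the saddle point is the next question, and it needs a convention: what follows is electronic energy at ωB97M-V/def2-TZVP on geometries from B3LYP-D3(BJ)/def2-SVP in the gas phase wherever nothing else is named, with each barrier counted from the minimum at the reactant end of the path. The climb comes out as an 83.6 kcal/mol barrier in electronic energy above the minimum at the reactant end of the path at ωB97M-V/def2-TZVP//B3LYP-D3(BJ)/def2-SVP in the gas phase. For this quantity, the blind forecast of 40.0 kcal/mol for the barrier in electronic energy above the minimum at the reactant end of the path at ωB97M-V/def2-TZVP//B3LYP-D3(BJ)/def2-SVP in the gas phase was 43.6 kcal/mol too low. The two minima are separated by a 14.3 kcal/mol reaction energy in electronic energy between the minima at the two ends of the path at ωB97M-V/def2-TZVP//B3LYP-D3(BJ)/def2-SVP in the gas phase.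

What remains is where the saddle point stands between reactant and product, and this is read from bond orders. A note on definitions belongs here: the bond orders are of Wiberg's kind, in the IAO basis and the charges are IAO charges, at B3LYP-D3(BJ)/def2-SVP. The structure shows a C9-C1 bond order of 0.26 at the transition state and a C9-C2 bond order of 0.36. Expressed as progress, C9-C1 has covered 28% of the way to its product bond order, while C9-C2 has covered 62% of the way to its product bond order. Within the three-carbon backbone the calculation assigns a C2-C6 bond order of 1.54 and a C6-C1 bond order of 1.13. As a single figure for the migration, on average the two forming and breaking bonds stand at 45% of their change in bond order. Regarding the position of the transition state along the path, the blind forecast that the transition state would be late does not hold: the saddle point is central.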